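`COC(=O)[C:3]1=[CH:4][CH:6]=[CH:5]C1.CC(=O)OC[CH:7]=[O:1]`

The question is how high the barrier of this step stands, and what number it takes for each kind of energy and each starting point of the count. The ester group sits on C3 of the five-membered ring, and the acetoxymethyl group sits on C7, the aldehyde carbon. The step as drawn is `COC(=O)[C:3]1=[CH:4][CH:6]=[CH:5]C1.CC(=O)OC[CH:7]=[O:1]>>COC(=O)[C@@:3]12C[C@@H:5]([CH:6]=[CH:4]1)[O:1][C@H:7]2COC(C)=O`. The step drawn here, read from left to right, is a hetero-Diels-Alder reaction of a diene with a heterodienophile. C3-C7 forms as a new bond and C5-O1 closes as a new bond, so two bonds form. C7-O1 drops to a single bond, C3-C4 and C6-C5 each drop to a single bond, and C4-C6 rises to a double bond. The transition state in the calculation is endo, with the carbonyl of the ester group on C3 s-cis to the C3-C4 double bond, and its reacting atoms form a ring of six atoms.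

The forecaster argued that the aldehyde should be a weak dienophile because its carbonyl pi bond was strong and polar. The forecaster expected the acetoxymethyl group to make C7 slightly more electrophilic. It thought the ester group on C3 would help somewhat, and it thought the new quaternary carbon at C3 would add a cost at the transition state. The forecaster reasoned that the ring would lock the diene and spare it any conformational penalty. The forecaster reasoned that exchanging the carbonyl pi bond and a carbon-carbon pi bond for two sigma bonds should make the step downhill, and it judged the step to be less so than an all-carbon cycloaddition.

Unless something else is named, an energy here is an electronic energy at ωB97M-V/def2-TZVP on geometries from B3LYP-D3(BJ)/def2-SVP in the gas phase and a barrier is counted from the separated molecules. The calculation arrives at a 16.9 kcal/mol barrier at ωB97M-V/def2-TZVP//B3LYP-D3(BJ)/def2-SVP in the gas phase, in electronic energy, above the separated molecules. The blind forecast of 24.0 kcal/mol for the barrier in electronic energy above the separated molecules at ωB97M-V/def2-TZVP//B3LYP-D3(BJ)/def2-SVP in the gas phase came out 7.1 kcal/mol too high.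

Now the kinds of energy, one after the other. Zero-point energy brings the step to a 19.4 kcal/mol barrier at ωB97M-V/def2-TZVP//B3LYP-D3(BJ)/def2-SVP in the gas phase, in electronic energy with zero-point energy, above the separated molecules. Enthalpy comes next, with an 18.4 kcal/mol barrier at ωB97M-V/def2-TZVP//B3LYP-D3(BJ)/def2-SVP in the gas phase, in enthalpy, above the separated molecules. Free energy then shows a 34.1 kcal/mol barrier at ωB97M-V/def2-TZVP//B3LYP-D3(BJ)/def2-SVP in the gas phase, in free energy (harmonic, 1 atm), above the separated molecules. The treatment of low modes after Grimme places each vibration's entropy between that of a harmonic oscillator and that of a free rotor, the closer to the rotor the softer the vibration, while zero-point energy and enthalpy stay harmonic. This treatment yields a 34.4 kcal/mol barrier at ωB97M-V/def2-TZVP//B3LYP-D3(BJ)/def2-SVP in the gas phase, in free energy (low modes after Grimme, 1 atm), above the separated molecules. The molar standard state shows a 32.2 kcal/mol barrier at ωB97M-V/def2-TZVP//B3LYP-D3(BJ)/def2-SVP in the gas phase, in free energy (harmonic, 1 M), above the separated molecules and a 32.5 kcal/mol barrier at ωB97M-V/def2-TZVP//B3LYP-D3(BJ)/def2-SVP in the gas phase, in free energy (low modes after Grimme, 1 M), above the separated molecules.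

The count can also start from the complex that the two molecules form. From that zero the step shows a 23.9 kcal/mol barrier at ωB97M-V/def2-TZVP//B3LYP-D3(BJ)/def2-SVP in the gas phase, in electronic energy, above the complex of the two partners. The same zero, on the molar standard state, carries a 28.9 kcal/mol barrier at ωB97M-V/def2-TZVP//B3LYP-D3(BJ)/def2-SVP in the gas phase, in free energy (harmonic, 1 M), above the complex of the two partners.

Where does the step lead? The path has a reaction energy of -5.0 kcal/mol at ωB97M-V/def2-TZVP//B3LYP-D3(BJ)/def2-SVP in the gas phase, in electronic energy, between the minima at the two ends of the path. It also has a reaction energy of 0.7 kcal/mol at B3LYP-D3(BJ)/def2-SVP in the gas phase, in electronic energy, between the minima at the two ends of the path. The two sides show a reaction energy of -12.0 kcal/mol at ωB97M-V/def2-TZVP//B3LYP-D3(BJ)/def2-SVP in the gas phase, in electronic energy, between the separate, relaxed molecules of the two sides. The blind forecast of -14.0 kcal/mol for the reaction energy in electronic energy between the separate, relaxed molecules of the two sides at ωB97M-V/def2-TZVP//B3LYP-D3(BJ)/def2-SVP in the gas phase came out 2.0 kcal/mol too low, which counts as a hit.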